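In `C[N:1]([C:6]#N)[C:4](=O)[N:3](C)C` the carbonyl carbon C4 is bonded to two nitrogen atoms. N3 carries two methyl groups. N1 carries one methyl group and the cyano group, whose carbon is C6. So C6 is separated from C4 by one atom, while N3 is bonded directly to C4, on the opposite side of the carbonyl group.

What has to happen to reach `CN=C=O` and `CN(C)C#N`? The whole step is `C[N:1]([C:6]#N)[C:4](=O)[N:3](C)C>>C[N:1]=[C:4]=O.C[N:3](C)[C:6]#N`. The cyano group changes its nitrogen: N3-C6 forms and N1-C6 breaks. The link between the two fragments, N3-C4, breaks. N1-C4 rises to a double bond, and the methyl-bearing nitrogen ends up in a chain with the carbonyl carbon and oxygen.

Which atoms take part at the saddle point? They are N1, C4, N3 and C6, and at the transition state these reacting atoms form a ring of four atoms.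

At which level was this saddle point located? The saddle point and the minima on both sides of it were optimised at B3LYP-D3(BJ)/def2-SVP in the gas phase. Every other level enters as a single point on those structures.

How are the energies counted? Throughout, energies are given in electronic energy at B3LYP-D3(BJ)/def2-SVP in the gas phase, unless something else is named, and a barrier is counted from the minimum at the reactant end of the path.

How high is the barrier at the level of the optimisation? The calculation gives a 51.1 kcal/mol barrier in electronic energy above the minimum at the reactant end of the path at B3LYP-D3(BJ)/def2-SVP in the gas phase.

What comes out when the dispersion term is left away? The single points yield a 51.7 kcal/mol barrier in electronic energy above the minimum at the reactant end of the path at B3LYP/def2-SVP//B3LYP-D3(BJ)/def2-SVP in the gas phase.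

What do the two levels with the other basis set give? One of them returns a 52.2 kcal/mol barrier in electronic energy above the minimum at the reactant end of the path at M06-2X/def2-TZVP//B3LYP-D3(BJ)/def2-SVP in the gas phase. From the other comes a 50.7 kcal/mol barrier in electronic energy above the minimum at the reactant end of the path at ωB97M-V/def2-TZVP//B3LYP-D3(BJ)/def2-SVP in the gas phase.

Where do the two products lie against the starting urea? The optimised minima give a reaction energy of 11.5 kcal/mol in electronic energy between the minima at the two ends of the path at B3LYP-D3(BJ)/def2-SVP in the gas phase. In the same order of levels as above, the single points arrive at a reaction energy of 9.4 kcal/mol in electronic energy between the minima at the two ends of the path at B3LYP/def2-SVP//B3LYP-D3(BJ)/def2-SVP in the gas phase, then at a reaction energy of 12.5 kcal/mol in electronic energy between the minima at the two ends of the path at M06-2X/def2-TZVP//B3LYP-D3(BJ)/def2-SVP in the gas phase. The fourth value is a reaction energy of 12.8 kcal/mol in electronic energy between the minima at the two ends of the path at ωB97M-V/def2-TZVP//B3LYP-D3(BJ)/def2-SVP in the gas phase.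

What does the dispersion term do to the barrier? At B3LYP-D3(BJ)/def2-SVP, in electronic energy, the D3(BJ) dispersion term moves the barrier, counted from the minimum at the reactant end of the path, by 0.6 kcal/mol, which counts as about the same.

How do the two remaining levels stand against the geometry's own level? Set against B3LYP-D3(BJ)/def2-SVP, M06-2X/def2-TZVP//B3LYP-D3(BJ)/def2-SVP raises the barrier, counted from the minimum at the reactant end of the path, by 1.1 kcal/mol, both in electronic energy in the gas phase. Set against B3LYP-D3(BJ)/def2-SVP, ωB97M-V/def2-TZVP//B3LYP-D3(BJ)/def2-SVP moves the barrier, counted from the minimum at the reactant end of the path, by 0.4 kcal/mol, which counts as about the same, both in electronic energy in the gas phase.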